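`O=[C:6]([CH:5]=[N+:1]=[N-:3])[CH2:7]Cc1ccccc1Cl>>[N:3]#[N:1].O=[C:6]=[CH:5][CH2:7]Cc1ccccc1Cl`

`O=[C:6]([CH:5]=[N+:1]=[N-:3])[CH2:7]CC1CCC1>>[N:3]#[N:1].O=[C:6]=[CH:5][CH2:7]CC1CCC1`

Each of the two reactions drawn here, read from left to right, is a Wolff rearrangement.

The single change between the two structures is the group at the end of the chain: the 2-chlorophenyl member carries a 2-chlorophenyl group where the cyclobutyl member carries a cyclobutyl group. Every other atom of the two drawings is the same. Each reactant is a diazo ketone: the carbonyl carbon C6 holds its oxygen, the methylene carbon C7 and the diazo carbon C5, which bears one hydrogen and the nitrogen pair N1 and N3. From C7 an unlabelled methylene carbon leads on to the changed group. That unlabelled carbon lies between the group and C7, which places the group not on a reacting atom but on a neighbour of one. The 2-chlorophenyl group is a six-membered aromatic ring with chlorine on the ring carbon adjacent to the point of attachment. The cyclobutyl group is a saturated ring of four carbons, attached through one of them. In both reactions C7-C6 breaks and C7-C5 forms, so C7 ends up bonded to C5. C5-N1 breaks as well, C6-C5 rises to a double bond, and N1-N3 rises to a triple bond. The products are dinitrogen, from N1 and N3, and a ketene, in which C6 keeps its oxygen and C5 bears one hydrogen and C7.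

Which barrier is the lower is said only for gaps over 1.0 kcal/mol; the numbers compared are electronic energies in the gas phase; both members' barriers are counted from the reactant at its lowest located minimum; the geometries come from B3LYP-D3(BJ)/def2-SVP for both levels.

At B3LYP-D3(BJ)/def2-SVP the barrier is 45.2 kcal/mol for the 2-chlorophenyl member and 43.6 kcal/mol for the cyclobutyl member; the cyclobutyl member's is the lower by 1.6 kcal/mol.

At B3LYP-D3(BJ)/def2-TZVP the calculation gives 39.0 kcal/mol for the 2-chlorophenyl member and 37.7 kcal/mol for the cyclobutyl member, a gap of 1.3 kcal/mol with the cyclobutyl member as the lower.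

From B3LYP-D3(BJ)/def2-SVP to B3LYP-D3(BJ)/def2-TZVP the 2-chlorophenyl member's barrier moves by -6.2 kcal/mol and the cyclobutyl member's by -5.9 kcal/mol; taken as the cyclobutyl member's barrier less the 2-chlorophenyl member's, the gap is -1.6 kcal/mol at B3LYP-D3(BJ)/def2-SVP and -1.3 kcal/mol at B3LYP-D3(BJ)/def2-TZVP, a move of 0.3 kcal/mol.

Taking the counted pairs of the class together, 135 pairs of 108 reactions, by size, the median move is 5.9 kcal/mol for a barrier and 0.6 kcal/mol for a gap, and eight gaps of ten move by 1.1 kcal/mol or less; the order that is called at B3LYP-D3(BJ)/def2-SVP, in 64 pairs, stands at B3LYP-D3(BJ)/def2-TZVP in 52, is turned round in none and is too close to call in 12; the count holds this pair too.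

As for a further pair of this class, the gap at B3LYP-D3(BJ)/def2-SVP stands for the gap at B3LYP-D3(BJ)/def2-TZVP, give or take 1.1 kcal/mol in eight cases of ten; the barriers themselves move at least twice as far: 5.9 kcal/mol in the median against 0.6 kcal/mol; these numbers are on the change of level alone, not on how true either level is.

Here the gap moves by 0.3 kcal/mol and so lies within the 1.1 kcal/mol that eight of ten keep; the pair's order holds: the cyclobutyl member has the lower barrier at B3LYP-D3(BJ)/def2-SVP and at B3LYP-D3(BJ)/def2-TZVP.

How often such an estimate holds was counted on some computed cases of the class; for further cases it may hold less often.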